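`[CH:7]#[N+:9][CH2-:3].COC(=O)CC[C:2]#[CH:5]>>COC(=O)CC[C:2]1=[CH:5][CH2:3][N:9]=[CH:7]1`

`[CH:7]#[N+:9][CH2-:3].COC(=O)OC[C:2]#[CH:5]>>COC(=O)OC[C:2]1=[CH:5][CH2:3][N:9]=[CH:7]1`

Each of the two reactions drawn here, read from left to right, is a 1,3-dipolar cycloaddition of a nitrile ylide to an alkyne.

One group changes and nothing else: the (methoxycarbonyl)methyl member carries a (methoxycarbonyl)methyl group where the methoxycarbonyloxy member carries a methoxycarbonyloxy group. Within the chain, that comes down to one atom, a methylene carbon in the first and an oxygen in the second. Note the position: the group hangs on the methylene carbon bonded to C2, so it sits off the reacting atoms but on a direct neighbour of one of them. The ylide is the same molecule in both reactions: C7 is a carbon bearing one hydrogen, N9 is the central nitrogen with a formal plus charge, and C3 is the methylene end with a formal minus charge. The other partner is a terminal alkyne, where C5 carries the hydrogen and C2 carries the chain. Two bonds form, C7-C2 and C3-C5, and no bond breaks as drawn. C2-C5, triple in the alkyne, is a double bond in the product. Each product is a five-membered ring of four carbons and one nitrogen, with two double bonds in the ring. The ylide's carbon-nitrogen triple bond is one of these, now a double bond. The chain stays on C2, ending in a methyl ester in one product and a methyl carbonate in the other.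

One set of geometries, from B3LYP-D3(BJ)/def2-SVP, serves both kinds of energy, and the harmonic frequencies come from there too; two barriers that lie 1.0 kcal/mol or less apart count as too close to call; a barrier means, for both members, the height above the separated molecules; the barriers are given at B3LYP-D3(BJ)/def2-SVP, in the gas phase, all of them; 298.15 K and 1 atm, ideal gas, are the conditions of the free energies; the free energy, unlike the electronic energy, counts that two separate molecules give up free motion to reach one saddle point.

For the (methoxycarbonyl)methyl member the barrier in electronic energy is 6.3 kcal/mol, for the methoxycarbonyloxy member it is 3.6 kcal/mol: the two lie 2.7 kcal/mol apart, and the methoxycarbonyloxy member has the lower barrier.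

The barriers in free energy are 19.9 kcal/mol for the (methoxycarbonyl)methyl member and 16.1 kcal/mol for the methoxycarbonyloxy member: the methoxycarbonyloxy member has the lower barrier, by 3.8 kcal/mol.

The (methoxycarbonyl)methyl member's barrier moves by +13.6 kcal/mol from electronic energy to free energy, the methoxycarbonyloxy member's by +12.5 kcal/mol; the gap between the two, counted as the methoxycarbonyloxy member's barrier less the (methoxycarbonyl)methyl member's, changes from -2.7 kcal/mol to -3.8 kcal/mol, by 1.1 kcal/mol.

Taking the counted pairs of the class together, 164 pairs of 191 reactions, by size, the median move is 12.4 kcal/mol for a barrier and 0.5 kcal/mol for a gap, and eight gaps of ten move by 1.1 kcal/mol or less; the order that is called in electronic energy, in 113 pairs, stands in free energy in 100, is turned round in 1 and is too close to call in 12; the count takes in this pair too.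

If a further pair of this class is in question, carry the gap over from electronic energy to free energy unchanged and allow 1.1 kcal/mol, which covers eight cases of ten; against a gap's 0.5 kcal/mol, a barrier's own median move is 12.4 kcal/mol: twice as much or more; none of these numbers says how accurate the harmonic treatment is.

With 1.1 kcal/mol, the move of this pair's gap lies within the allowance of 1.1 kcal/mol; the methoxycarbonyloxy member has the lower barrier in electronic energy and in free energy alike: the order holds.

How often such an estimate holds was counted on some computed cases of the class; for further cases it may hold less often.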